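Bonds to make, read off `CC[C:2]#[N+:6][CH2-:9].C[C:8]#[C:5]c1cccc(F)c1>>CC[C:2]1=[N:6][CH2:9][C:5](c2cccc(F)c2)=[C:8]1C`: C2-C8 and C9-C5. The step drawn here, read from left to right, is a 1,3-dipolar cycloaddition of a nitrile ylide to an alkyne. The list of bonds to break is empty: what happens besides the two new bonds is a change of bond multiplicity. The nitrile ylide `[CH2-:9][N+:6]#[C:2]CC` is a chain of three atoms, C2, N6 and C9. C2 carries an ethyl group and is triple-bonded to N6, which bears the formal plus charge. N6 is singly bonded to C9, a methylene end with two hydrogens and the formal minus charge. The alkyne `C[C:8]#[C:5]c1cccc(F)c1` is internal, with hydrogen on neither of its triple-bonded carbons: C8 carries a methyl group and C5 a phenyl ring, and that ring has a fluorine meta to the ring carbon bonded to C5. In `CC[C:2]1=[N:6][CH2:9][C:5](c2cccc(F)c2)=[C:8]1C` the new bonds C2-C8 and C9-C5 close a five-membered ring of four carbons and one nitrogen. C8-C5 drops to a double bond inside that ring, C2 and N6 are now doubly bonded, and both formal charges are gone. C9 is now a ring methylene between N6 and C5, and C5 and C8 keep their aryl and methyl groups on the new ring double bond. The geometries come from B3LYP-D3(BJ)/def2-SVP; the barriers, electronic energies in the gas phase, count from the separated molecules. +1.7 kcal/mol: by so much this step's barrier moves from B3LYP-D3(BJ)/def2-SVP, 5.8 kcal/mol, to B3LYP-D3(BJ)/def2-TZVP, 7.5 kcal/mol. Computed alike, 415 steps of its class show a median move of +1.6 kcal/mol; eight of ten of those steps lie between +1.3 kcal/mol and +2.2 kcal/mol: this step lies inside that span. The barrier at B3LYP-D3(BJ)/def2-TZVP of a next step computed alike is estimated by its barrier at B3LYP-D3(BJ)/def2-SVP with the class's median added, give or take 0.6 kcal/mol: the sum lay that near in eight of ten or more of the steps counted. This step's own barriers, 5.8 kcal/mol at B3LYP-D3(BJ)/def2-SVP and 7.5 kcal/mol at B3LYP-D3(BJ)/def2-TZVP, differ by 1.7 kcal/mol; with the median added the sum reads 7.4 kcal/mol and misses by 0.1 kcal/mol: within the allowance. This step is itself among the 415 steps counted.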